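The problem: in the step `N[C@@H:6]([OH:1])[C@@H:8](N)[OH:5]>>N[C@H:6]([OH:5])[C@H:8](N)[OH:1]` the two hydroxyl groups of a diamino diol change places on the neighbouring carbons C6 and C8. How high is the barrier, and which of the two forming bonds, C8-O1 or C6-O5, is further along at the transition state? On the convention of the energies: barriers are counted from the reactant as the data set optimised it on its own; unless something else is named they are given in electronic energy, in the gas phase, at B3LYP-D3/TZVP. The RGD1 data set gives the energies, at B3LYP-D3/TZVP; ours, on the set's geometries, are the bond orders and charges, at B3LYP-D3(BJ)/def2-SVP; the set assigned the saddle point to this reaction with a trained classifier, and it reports no path followed from it at a DFT level.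

The solution begins with the drawn structures. In the reactant `N[C@@H:6]([OH:1])[C@@H:8](N)[OH:5]` the oxygen O1 is bonded to C6 and the oxygen O5 is bonded to C8; each of these carbons also bears an amino group and a hydrogen, and the two carbons are bonded to each other. In the product `N[C@H:6]([OH:5])[C@H:8](N)[OH:1]` the oxygens have exchanged their carbons. Four bonds change between the two pictures: C8-O1 forms, C6-O5 forms, C8-O5 breaks and C6-O1 breaks. The reacting atoms C6, O1, C8 and O5 make up a ring of four atoms at the saddle point. Both stereocentres are drawn with the opposite descriptor in the product, and the same groups stand on both carbons.

What would one expect from these structures alone? The forecaster reasoned that the two sides should be equal in energy, so that the saddle point should be symmetric. It pictured each oxygen as bridging both carbons, and it expected the two forming bonds to have the same length. That length should lie beyond a normal single bond and should fall short of a nonbonded contact. For the barrier, the forecaster reasoned that two bonds break at once in an awkward four-membered arrangement. The forecaster thought that the carbons would lose electron density and that the lone pair of each amino group could make up for part of it. The barrier was therefore expected to lie below the strength of a carbon-oxygen bond.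

The energy balance comes before the barrier: the calculation gives a reaction energy of 0.0 kcal/mol in electronic energy at B3LYP-D3/TZVP in the gas phase (between the molecules of the two sides, each as the data set optimised it on its own). For the forward direction the calculation gives a barrier in electronic energy at B3LYP-D3/TZVP in the gas phase (above the reactant as the data set optimised it on its own) that comes to 70.5 kcal/mol. For the way back it gives a reverse barrier in electronic energy at B3LYP-D3/TZVP in the gas phase (above the product as the data set optimised it on its own) that comes to 70.5 kcal/mol. On the height of the barrier: the blind forecast of 58.0 kcal/mol for the barrier in electronic energy at B3LYP-D3/TZVP in the gas phase (above the reactant as the data set optimised it on its own) lies 12.5 kcal/mol under the calculated value.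

The next question is the geometry of the four-membered ring. The calculated saddle point shows 2.06 Å for C8-O1 and 2.06 Å for C6-O5 and 2.06 Å for C8-O5 and 2.06 Å for C6-O1 at the transition state. On the bond from C8 to O1: the forecast of 1.95 Å for C8-O1 is 0.11 Å shorter than the calculated value and counts as a hit. On the bond from C6 to O5: the forecast of 1.95 Å for C6-O5 is 0.11 Å shorter than the calculated value and counts as a hit.

The last question is how far each bond has changed, and it needs a definition: bond orders are Wiberg bond orders in the IAO basis and charges are IAO charges, at B3LYP-D3(BJ)/def2-SVP on the data set's geometries. For the forming pair, the bond order of C8-O1 at the transition state, 0.30, and that of C6-O5, 0.30, are about the same. For the breaking pair, the bond order of C8-O5 at the transition state, 0.28, and that of C6-O1, 0.28, are about the same. Expressed as shares of the change, C8-O1 has made 31% of its change in bond order at the transition state, and C6-O5 has made 29% of its change in bond order. For the breaking bonds, C8-O5 has made 73% of its change in bond order, and C6-O1 has made 73% of its change in bond order. Within one carbon, C8-O5 is further along than C8-O1 at the transition state. The charges in the ring are given as C8 with a charge of 0.18 e at the transition state and O5 with a charge of -0.75 e. Over the whole ring, on average the four forming and breaking bonds stand at 52% of their change in bond order, and this is a central transition state.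

The answer: a barrier of 70.5 kcal/mol in electronic energy at B3LYP-D3/TZVP in the gas phase (above the reactant as the data set optimised it on its own); C8-O1 and C6-O5 equally far along at the transition state.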